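In `C[N-:4][N+:8]#[C:2]C(F)(F)F.C/[CH:9]=[CH:1]/C>>C[N:4]1[N:8]=[C:2](C(F)(F)F)[C@@H:9](C)[C@@H:1]1C`, C2-C9 forms and N4-C1 forms, while C9-C1 drops to a single bond and the triple bond C2-N8 drops to a double bond.

The step drawn here, read from left to right, is a 1,3-dipolar cycloaddition of a nitrile imine to an alkene.

The nitrile imine brings three reacting atoms, joined in a chain: N4, N8 and C2. N4 is one terminus of that chain; it carries a methyl group and, as drawn, the formal negative charge. N8 is the middle atom, with a single bond to N4 and a triple bond to C2, and it carries the formal positive charge. It bears no substituent. C2 is the other terminus, and its one neighbour outside the chain is the carbon of a trifluoromethyl group. The molecule holds three fluorine atoms, all on that group, and none of them stands on a reacting atom.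

The alkene brings two reacting atoms, C9 and C1, joined by its double bond. It is a chain of four carbons, drawn trans, and C9 and C1 each hold one hydrogen and one methyl group. It carries no formal charge and no heteroatom.

The new bonds pair each terminus of the nitrile imine with one alkene carbon: C2 with C9, and N4 with C1. The product is a ring of five atoms, made up of N4, N8, C2, C9 and C1, and it is drawn with no formal charges. In that ring N4 bears its methyl group, C2 bears the trifluoromethyl group and a double bond to N8, and C9 and C1 are stereocentres, each with a hydrogen and a methyl group.

Both barriers count from the separated molecules, at B3LYP-D3(BJ)/def2-SVP, with geometries and harmonic frequencies of that level, as ideal gases at 298.15 K and 1 atm each; in this class two molecules meet at the saddle point.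

From electronic to Gibbs free energy a barrier adds three changes: zero-point energy, thermal enthalpy, and entropy times minus the temperature.

In electronic energy 2.1 kcal/mol, in free energy 15.8 kcal/mol: this reaction's correction comes to +13.7 kcal/mol.

By itself the entropy term is +13.3 kcal/mol: two molecules that moved freely are one unit at the saddle point, and that motion is now vibration.

Over 176 counted reactions of the class: a median of +13.2 kcal/mol, +12.5 kcal/mol to +14.3 kcal/mol for four in five; here it lies inside that range.

Adding 13.2 kcal/mol to the electronic barrier of each of these reactions gave the one in free energy to within 1.1 kcal/mol in at least four cases in five: the margin to keep.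

2.1 kcal/mol plus 13.2 kcal/mol makes 15.3 kcal/mol; computed: 15.8 kcal/mol; the gap, 0.5 kcal/mol, lies inside the margin.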